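The forecaster had the drawn structures on the desk, along with the bonds that change, the level and the medium. It saw no number from the calculation: no barrier, no bond length, no charge.

The step as drawn is `CCOC(=O)[C:1](=[CH2:9])[CH2:4][N+:5](C)(C)[O-:2]>>CCOC(=O)[C:1]([CH2:9][O:2][N:5](C)C)=[CH2:4]`. The step drawn here, read from left to right, is a [2,3]-Meisenheimer rearrangement of an allylic amine oxide.

Start with the left side. N5 carries two methyl groups, the oxide oxygen O2 and the methylene carbon C4. C4 is joined to C1, and C1 carries the ethyl ester group and a double bond to the methylene end C9. N5 bears a formal positive charge and O2 a formal negative one. On the right side those formal charges are gone. O2 now sits between C9 and N5, the two methyl groups stay on N5, and C4 is no longer attached to N5. So C9-O2 forms and C4-N5 breaks. C9-C1 drops to a single bond and C1-C4 rises to a double bond. The ester group stays on C1 on both sides.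

From these structures the forecaster reasoned that the oxygen would reach over to C9 while C4-N5 let go, with the double bond shifting in the same motion. The forecaster pictured a cyclic transition state through C4, N5, O2, C9 and C1, with no intermediate on the way. The forecaster thought the ester group would make C9 a willing acceptor for the oxide oxygen. It reasoned that the ester group should also ease the shared allyl system in that cyclic structure. The barrier should then fall a little below the value for the same shift without the ester group. The forecaster concluded with one firm figure for that barrier. At the transition state the forecaster expected C4-N5 to be stretched well past its normal length. It expected C9-O2 to be already well formed, only modestly longer than in the product. The forecaster judged both bond changes to be at about the same stage, and it expected a central transition state.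

Now the calculation. Energies are given in electronic energy at ωB97M-V/def2-TZVP//B3LYP-D3(BJ)/def2-SVP in the gas phase, unless something else is named, and a barrier is counted from the minimum at the reactant end of the path. The transition state between reactant and product carries a single imaginary frequency of 243i cm-1. The climb from the reactant comes out as a barrier of 16.7 kcal/mol in electronic energy above the minimum at the reactant end of the path at ωB97M-V/def2-TZVP//B3LYP-D3(BJ)/def2-SVP in the gas phase. The blind forecast of 21.0 kcal/mol for the barrier in electronic energy above the minimum at the reactant end of the path at ωB97M-V/def2-TZVP//B3LYP-D3(BJ)/def2-SVP in the gas phase came out 4.3 kcal/mol too high. Beyond the saddle point the path runs on to the product, with a reaction energy in electronic energy between the minima at the two ends of the path at ωB97M-V/def2-TZVP//B3LYP-D3(BJ)/def2-SVP in the gas phase that comes to -10.7 kcal/mol.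

Next, the bond that must break. The reactant has C4-N5 measuring 1.54 Å at the reactant end of the path. The optimised saddle point has C4-N5 measuring 1.95 Å at the transition state. The forecast of 2.10 Å for C4-N5 came out 0.15 Å too long, which counts as a hit.

Then the bond that must form. The product has C9-O2 measuring 1.42 Å at the product end of the path. The optimised saddle point has C9-O2 measuring 1.99 Å at the transition state. The forecast of 2.05 Å for C9-O2 came out 0.06 Å too long, which counts as a hit. Even so, the bond is further from its product length than the guess in words, well formed and only modestly longer, would suggest.

A chemist also wants to know where the charge sits. The charges are IAO charges and the bond orders are of Wiberg's kind, in the IAO basis, at B3LYP-D3(BJ)/def2-SVP. For the oxide oxygen, the pair is O2 with a charge of -0.70 e at the reactant end of the path and O2 with a charge of -0.47 e at the transition state. For the nitrogen, the pair is N5 with a charge of 0.29 e at the reactant end of the path and N5 with a charge of 0.17 e at the transition state. The methylene end that takes the oxygen has C9 with a charge of -0.21 e at the reactant end of the path and C9 with a charge of -0.12 e at the transition state. The carbon that parts from nitrogen has C4 with a charge of -0.16 e at the reactant end of the path and C4 with a charge of -0.19 e at the transition state.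

The double bond on its way to the new position comes next. The allyl carbons at the saddle point have a bond order of 1.30 for C1-C4 and a bond order of 1.42 for C9-C1.

The motion across the saddle point is worth a look as well. C9-O2 makes up 39% of the stretching of the two forming and breaking bonds in the imaginary mode, and C4-N5 makes up 61% of the stretching of the two forming and breaking bonds in the imaginary mode.

That leaves the bonds that are made and broken. The saddle point has a bond order of 0.42 for C9-O2 at the transition state and a bond order of 0.49 for C4-N5. C9-O2 stands at 41% of its change in bond order, and C4-N5 stands at 44% of its change in bond order. On average the two forming and breaking bonds stand at 43% of their change in bond order. On the look of the saddle point, the blind forecast that the transition state would be central holds: the transition state is central.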